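`C[S@:5]([CH2:6][C:9](c1cccnc1)=[CH2:1])=[O:2]`

The sulfur S5 carries a methyl group and the oxygen O2, and it is bonded to the methylene carbon C6. C6 is joined to C9, which bears a pyridine ring and the terminal methylene carbon C1, so an allyl unit hangs from sulfur. The step as drawn is `C[S@:5]([CH2:6][C:9](c1cccnc1)=[CH2:1])=[O:2]>>C[S:5][O:2][CH2:1][C:9](c1cccnc1)=[CH2:6]`.

As drawn, from left to right, this step is a [2,3]-sigmatropic rearrangement of an allylic sulfoxide or selenoxide (the Mislow-Evans type).

C1-O2 forms and C6-S5 breaks. C9-C6 rises to a double bond, C1-C9 drops to a single bond, and S5-O2 drops to a single bond. At the transition state the reacting atoms S5, O2, C1, C9 and C6 form a ring of five atoms.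

From the structures one would expect the sulfoxide side to be favoured. The forecaster reasoned that the sulfur-oxygen bond of the product would be weaker and that sulfur would gain nothing from its lower oxidation state. It argued that the new carbon-oxygen bond would fail to repay the lost carbon-sulfur bond and the lost double-bond character. The step should therefore be uphill. The forecaster reasoned that the pyridine ring on C9 would withdraw density from the allylic system. That pull should make the attack of O2 on C1 marginally easier, and it should nudge the barrier slightly downward.

Unless something else is named, an energy here is an electronic energy at ωB97M-V/def2-TZVP on geometries from B3LYP-D3(BJ)/def2-SVP in the gas phase, and a barrier is counted from the reactant at its lowest located minimum. The calculation finds a 26.4 kcal/mol barrier in electronic energy above the reactant at its lowest located minimum at ωB97M-V/def2-TZVP//B3LYP-D3(BJ)/def2-SVP in the gas phase. The blind forecast of 23.0 kcal/mol for the barrier in electronic energy above the reactant at its lowest located minimum at ωB97M-V/def2-TZVP//B3LYP-D3(BJ)/def2-SVP in the gas phase was 3.4 kcal/mol too low.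

Other kinds of energy come next, starting from that bare electronic value. The first of them brings a 25.5 kcal/mol barrier in electronic energy with zero-point energy above the reactant at its lowest located minimum at ωB97M-V/def2-TZVP//B3LYP-D3(BJ)/def2-SVP in the gas phase. Enthalpy comes in with a 25.2 kcal/mol barrier in enthalpy above the reactant at its lowest located minimum at ωB97M-V/def2-TZVP//B3LYP-D3(BJ)/def2-SVP in the gas phase. The harmonic treatment of free energy yields a 25.9 kcal/mol barrier in free energy (harmonic, 1 atm) above the reactant at its lowest located minimum at ωB97M-V/def2-TZVP//B3LYP-D3(BJ)/def2-SVP in the gas phase. Treating the low modes after Grimme yields a 25.7 kcal/mol barrier in free energy (low modes after Grimme, 1 atm) above the reactant at its lowest located minimum at ωB97M-V/def2-TZVP//B3LYP-D3(BJ)/def2-SVP in the gas phase. For dissolved species the standard state of a free energy is a fixed molar concentration of each species, in place of a fixed pressure. On that molar footing the harmonic treatment stands at a 25.9 kcal/mol barrier in free energy (harmonic, 1 M) above the reactant at its lowest located minimum at ωB97M-V/def2-TZVP//B3LYP-D3(BJ)/def2-SVP in the gas phase. The Grimme treatment on the same footing stands at a 25.7 kcal/mol barrier in free energy (low modes after Grimme, 1 M) above the reactant at its lowest located minimum at ωB97M-V/def2-TZVP//B3LYP-D3(BJ)/def2-SVP in the gas phase.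

The same geometries can also be carried to other levels. On the geometries optimised at B3LYP-D3(BJ)/def2-SVP, the saddle point's and those of the minima on both sides, the barrier in electronic energy above the reactant at its lowest located minimum in the gas phase comes to 14.3 kcal/mol at B3LYP-D3(BJ)/def2-SVP, 21.4 kcal/mol at M06-2X/6-311+G(d,p), 25.7 kcal/mol at M06-2X/def2-TZVP, 27.2 kcal/mol at ωB97X-D/def2-TZVP and 26.4 kcal/mol at ωB97M-V/def2-TZVP. Counted one level at a time, set against B3LYP-D3(BJ)/def2-SVP, M06-2X/6-311+G(d,p)//B3LYP-D3(BJ)/def2-SVP raises the barrier, counted from the reactant at its lowest located minimum, by 7.1 kcal/mol, both in electronic energy in the gas phase. Likewise, set against B3LYP-D3(BJ)/def2-SVP, M06-2X/def2-TZVP//B3LYP-D3(BJ)/def2-SVP raises the barrier, counted from the reactant at its lowest located minimum, by 11.4 kcal/mol, both in electronic energy in the gas phase. In the same way, set against B3LYP-D3(BJ)/def2-SVP, ωB97X-D/def2-TZVP//B3LYP-D3(BJ)/def2-SVP raises the barrier, counted from the reactant at its lowest located minimum, by 12.9 kcal/mol, both in electronic energy in the gas phase.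

Where the step leads is the last question. The path ends with a 0.9 kcal/mol reaction energy in electronic energy between the minima at the two ends of the path at ωB97M-V/def2-TZVP//B3LYP-D3(BJ)/def2-SVP in the gas phase. The geometry's own level has a -10.3 kcal/mol reaction energy in electronic energy between the minima at the two ends of the path at B3LYP-D3(BJ)/def2-SVP in the gas phase. The two sides show a 1.1 kcal/mol reaction energy in electronic energy between the separate, relaxed molecules of the two sides at ωB97M-V/def2-TZVP//B3LYP-D3(BJ)/def2-SVP in the gas phase. Concerning this end point, the blind forecast of 7.0 kcal/mol for the reaction energy in electronic energy between the separate, relaxed molecules of the two sides at ωB97M-V/def2-TZVP//B3LYP-D3(BJ)/def2-SVP in the gas phase was 5.9 kcal/mol too high.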